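Two furans, one changed group: `CS[c:2]1[cH:1][cH:4][cH:5]o1` carries methylthio on C2 and `CO[c:2]1[cH:1][cH:4][cH:5]o1` carries methoxy on C2. The ring has five atoms, and C2 and C5 flank the ring oxygen, with C5 bearing a hydrogen. The partner in both reactions is `C/[CH:9]=[CH:8]\C#N`, with the cyano group on C8 and the methyl group on C9. The whole reaction, methylthio member as the example, is `CS[c:2]1o[cH:5][cH:4][cH:1]1.C/[CH:9]=[CH:8]\C#N>>CS[C@:2]12O[C@H:5]([CH:4]=[CH:1]1)[C@H:9](C)[C@@H:8]2C#N`. C2-C8 forms and C5-C9 forms in the same step, so the changed group stands directly on an atom that gains a bond.

The forecaster reasoned that the oxygen and sulfur lone pairs would both push electron density into the ring and raise its occupied orbital. It argued that the polarizable sulfur lone pair would raise that orbital at least as much as the tighter oxygen donor would. The forecaster thought the longer carbon-sulfur bond would move the methyl of the methylthio group away from the approaching cyano group. The forecaster concluded that the methylthio member would have the lower barrier, and it guessed a size for the gap.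

Unless something else is named, an energy here is an electronic energy at ωB97M-V/def2-TZVP on geometries from B3LYP-D3(BJ)/def2-SVP in the gas phase, and a barrier is counted from the separated molecules. The blind forecast that the methylthio member would have the lower barrier does not hold: the barrier in electronic energy above the separated molecules at ωB97M-V/def2-TZVP//B3LYP-D3(BJ)/def2-SVP in the gas phase for the methoxy member, 17.4 kcal/mol, is lower than that for the methylthio member, 19.4 kcal/mol. On the size of the gap, the blind forecast of 1.2 kcal/mol for the gap by which the methylthio member would lie below the other, both barriers taken in electronic energy above the separated molecules at ωB97M-V/def2-TZVP//B3LYP-D3(BJ)/def2-SVP in the gas phase, came out 3.2 kcal/mol too large. Read from the methoxy member to the methylthio member, the barrier in electronic energy above the separated molecules at ωB97M-V/def2-TZVP//B3LYP-D3(BJ)/def2-SVP in the gas phase of the methylthio member lies 2.0 kcal/mol above that of the methoxy member.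

Now the transition states. In the calculation both are endo, with the reacting atoms in a ring of six atoms. The changed group stands on C2. The bond to ask about now is C2-C8, and with it the partner bond C5-C9. For the methylthio member, C2-C8 at the transition state of the methylthio member, 2.39 Å, is longer than C5-C9, 1.89 Å. For the methoxy member, C5-C9 at the transition state of the methoxy member, 1.90 Å, is shorter than C2-C8, 2.40 Å.

A note on terms before going on: by bond order is meant the Wiberg bond order in the IAO basis, by charge the IAO charge, at B3LYP-D3(BJ)/def2-SVP. Setting the members beside each other, the two members are about the same in the C2-C8 distance, the C5-C9 distance, the charge on C5 and the charge on C9, all at the transition state. Taking each member alone, at the transition state of the methoxy member, C5-C9 is further along than C2-C8, and C5-C9 is further along than C2-C8 at the transition state of the methylthio member. As for the position on the path, the transition state is central in both members.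

Next come the two ends of C2-C8, one at a time. At the atom bearing the changed group, the charge on C2 at the transition state of the methylthio member, 0.10 e, is more negative than that at the transition state of the methoxy member, 0.41 e. At the other end of that bond, the charge on C8 at the transition state of the methylthio member, -0.26 e, is more positive than that at the transition state of the methoxy member, -0.29 e.

Where the step ends, the reaction energy in electronic energy between the separate, relaxed molecules of the two sides at ωB97M-V/def2-TZVP//B3LYP-D3(BJ)/def2-SVP in the gas phase for the methoxy member, -15.9 kcal/mol, is lower than that for the methylthio member, -13.7 kcal/mol. To close, with the level that gave the geometries, the barrier in electronic energy above the separated molecules at B3LYP-D3(BJ)/def2-SVP in the gas phase for the methylthio member, 15.0 kcal/mol, is higher than that for the methoxy member, 13.6 kcal/mol.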